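`O=C(C(F)(F)F)[C:5]1=C[CH:10]=[CH:8][CH2:11][CH2:6]1.O=C1OC(=O)[CH:1]=[CH:2]1`

The bonds to be made, H11-C2 and H6-C1, and the bonds to be broken, H11-C11 and C6-H6, all have their carbons labelled in the reaction as drawn: `O=C(C(F)(F)F)[C:5]1=C[CH:10]=[CH:8][CH2:11][CH2:6]1.O=C1OC(=O)[CH:1]=[CH:2]1>>O=C(C(F)(F)F)[c:5]1c[cH:10][cH:8][cH:11][cH:6]1.O=C1OC(=O)[CH2:1][CH2:2]1`.

The step drawn here, read from left to right, is a transfer of two hydrogens from a dihydroarene to an alkene, drawn as one step.

The molecule that gives up the hydrogens is a six-membered carbon ring with two double bonds in a row and a trifluoroacetyl group on one ring carbon. That group is a ketone: its carbonyl carbon carries a trifluoromethyl group on one side and the ring on the other. The ketone sits on C5. From C5 the ring runs through an unlabelled carbon bearing one hydrogen, then C10, C8, C11 and C6, and C6 closes back onto C5. One double bond joins C5 to the unlabelled carbon; the other joins C10 and C8. C11 and C6 are the two saturated ring carbons, side by side, each bearing two hydrogens. H11 is one of the pair on C11, and H6 is one of the pair on C6.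

The molecule that takes the hydrogens is maleic anhydride, a five-membered ring of four carbons and one oxygen. Two carbonyl groups flank the ring oxygen, and a double bond joins C1 and C2, each bearing one hydrogen.

H11 passes from C11 to C2, and H6 passes from C6 to C1. C2-C1 drops to a single bond. C11-C6, C11-C8 and C6-C5 gain double-bond character. No bond joins a carbon of one molecule to a carbon of the other.

What is new on the left is a benzene ring carrying the trifluoroacetyl group at C5. What is new on the right is succinic anhydride, with C1 bearing the former H6 and C2 bearing the former H11 as two methylene carbons.

Both barriers count from the separated molecules, at B3LYP-D3(BJ)/def2-SVP in the gas phase, with geometries and harmonic frequencies of that level; in this class two molecules meet at the saddle point.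

Zero-point energy is what a molecule's vibrations keep at absolute zero; a barrier takes in its change from starting point to saddle point.

20.3 kcal/mol in electronic energy, 16.7 kcal/mol with zero-point energy: a correction of -3.6 kcal/mol.

Over 33 counted reactions of the class: a median of -3.2 kcal/mol, -3.5 kcal/mol to -2.4 kcal/mol for four in five.

Taking 3.2 kcal/mol off the electronic barrier of each of these reactions gave the one with zero-point energy to within 0.8 kcal/mol in at least four cases in five: the margin to keep.

Here: 20.3 kcal/mol less 3.2 kcal/mol leaves 17.1 kcal/mol, against 16.7 kcal/mol computed: 0.4 kcal/mol apart, inside the margin. On the same geometries the more reliable ωB97M-V/def2-TZVP gives this step an electronic barrier of 31.5 kcal/mol.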